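`O=[C:6]1N[CH2:3][C:4](=O)[N:1]1O`

The bonds change inside a ring of four atoms at the saddle point: N1, C4, C3 and C6. Here is how that ring arises from the starting material `O=[C:6]1N[CH2:3][C:4](=O)[N:1]1O`. The molecule as drawn is a five-membered ring. In it N1 carries a hydroxyl group and is flanked by two carbonyl carbons, C4 and C6. C4 is joined to the methylene carbon C3, and an amide nitrogen links C3 to C6.

For the step to happen, C3-C4 breaks and N1-C6 breaks. That frees the pair N1 and C4 with their oxygen atoms as `O=[C:4]=[N:1]O`, where N1-C4 rises to a double bond. What remains of the starting ring is C3, the amide nitrogen and C6. A new bond C3-C6 forms and closes them into the three-membered ring of `O=[C:6]1N[CH2:3]1`. The whole change reads `O=[C:6]1N[CH2:3][C:4](=O)[N:1]1O>>O=[C:6]1N[CH2:3]1.O=[C:4]=[N:1]O`.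

A synthetic chemist reading such a result asks two plain things. How high is the climb to this saddle point, and what does the split cost between the two ends of the path? And how much does the answer move when the same structures are given to another level? A word on conventions comes in here: unless something else is named, an energy here is an electronic energy at B3LYP-D3(BJ)/def2-SVP in the gas phase, and a barrier is counted from the minimum at the reactant end of the path.

At the geometry's own level the calculation finds a barrier in electronic energy above the minimum at the reactant end of the path at B3LYP-D3(BJ)/def2-SVP in the gas phase that comes to 109.3 kcal/mol. The products come with a reaction energy in electronic energy between the minima at the two ends of the path at B3LYP-D3(BJ)/def2-SVP in the gas phase that comes to 69.7 kcal/mol.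

What does the dispersion term do to the climb? With that term left out, the result is a barrier in electronic energy above the minimum at the reactant end of the path at B3LYP/def2-SVP//B3LYP-D3(BJ)/def2-SVP in the gas phase that comes to 109.0 kcal/mol. Put as a shift, at B3LYP-D3(BJ)/def2-SVP, in electronic energy, the D3(BJ) dispersion term moves the barrier, counted from the minimum at the reactant end of the path, by 0.3 kcal/mol, which counts as about the same. The cost of the split is then a reaction energy in electronic energy between the minima at the two ends of the path at B3LYP/def2-SVP//B3LYP-D3(BJ)/def2-SVP in the gas phase that comes to 67.1 kcal/mol.

Two further levels are still to come, each a single point on the same optimised structures. The next one returns a barrier in electronic energy above the minimum at the reactant end of the path at M06-2X/def2-TZVP//B3LYP-D3(BJ)/def2-SVP in the gas phase that comes to 107.5 kcal/mol. Against the starting value, going from B3LYP-D3(BJ)/def2-SVP to M06-2X/def2-TZVP//B3LYP-D3(BJ)/def2-SVP, in electronic energy in the gas phase, lowers the barrier, counted from the minimum at the reactant end of the path, by 1.8 kcal/mol. For the two ends of the path it yields a reaction energy in electronic energy between the minima at the two ends of the path at M06-2X/def2-TZVP//B3LYP-D3(BJ)/def2-SVP in the gas phase that comes to 68.6 kcal/mol.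

Now the remaining one. Its result for the products is a reaction energy in electronic energy between the minima at the two ends of the path at ωB97M-V/def2-TZVP//B3LYP-D3(BJ)/def2-SVP in the gas phase that comes to 70.3 kcal/mol. For the climb it has a barrier in electronic energy above the minimum at the reactant end of the path at ωB97M-V/def2-TZVP//B3LYP-D3(BJ)/def2-SVP in the gas phase that comes to 108.3 kcal/mol. As for the shift, going from B3LYP-D3(BJ)/def2-SVP to ωB97M-V/def2-TZVP//B3LYP-D3(BJ)/def2-SVP, in electronic energy in the gas phase, moves the barrier, counted from the minimum at the reactant end of the path, by 1.0 kcal/mol, which counts as about the same.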